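Look at the reactant `[CH2:1]=[CH:8][C@@H:9]([O:3][C:7](=[CH2:4])OC)C(C)=O` before you think about any energy. What sits on the reacting atoms? C7 carries a methoxy group and the methylene end C4, and it is tied through O3 to C9. C9 bears an acetyl group and the vinyl unit made of C8 and C1. In the step, C4-C1 forms and O3-C9 breaks. C7-O3 rises to a double bond and C9-C8 rises to a double bond. C4-C7 drops to a single bond and C8-C1 drops to a single bond. The product is `COC(=O)CC/C=C/C(C)=O`, and the reacting atoms pass through a ring of six atoms in a boat shape, with the acetyl carbonyl group s-cis to the forming C9-C8 double bond.

What would you say from the structures alone? The forecaster reasoned that the methoxy group should ease the climb and should stabilise the new carbonyl group. It expected further release of energy from the new alkene standing next to the ketone, and from a terminal alkene that would become an internal one. For the climb, the forecaster assumed a chair value and expected a penalty for the boat on top.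

Now you need a convention: the level is ωB97M-V/def2-TZVP//B3LYP-D3(BJ)/def2-SVP in the gas phase and the energies are given in electronic energy, unless something else is named; a barrier is counted from the reactant at its lowest located minimum. For this saddle point the calculation gives a barrier of 26.1 kcal/mol in electronic energy above the reactant at its lowest located minimum at ωB97M-V/def2-TZVP//B3LYP-D3(BJ)/def2-SVP in the gas phase. On the height of the climb, the blind forecast of 29.0 kcal/mol for the barrier in electronic energy above the reactant at its lowest located minimum at ωB97M-V/def2-TZVP//B3LYP-D3(BJ)/def2-SVP in the gas phase lies 2.9 kcal/mol over the calculated value. The other end of the step comes out as a -38.2 kcal/mol reaction energy in electronic energy between the separate, relaxed molecules of the two sides at ωB97M-V/def2-TZVP//B3LYP-D3(BJ)/def2-SVP in the gas phase. The blind forecast of -25.0 kcal/mol for the reaction energy in electronic energy between the separate, relaxed molecules of the two sides at ωB97M-V/def2-TZVP//B3LYP-D3(BJ)/def2-SVP in the gas phase lies 13.2 kcal/mol over the calculated value.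

Which other numbers carry the name barrier? Start with the vibrations: going from electronic energy to electronic energy with zero-point energy at B3LYP-D3(BJ)/def2-SVP in the gas phase lowers the barrier, counted from the reactant at its lowest located minimum, by 1.3 kcal/mol. The enthalpy of activation is the enthalpy difference between saddle point and reactant, thermal energy of motion included. Here going from electronic energy to enthalpy at B3LYP-D3(BJ)/def2-SVP in the gas phase lowers the barrier, counted from the reactant at its lowest located minimum, by 1.5 kcal/mol. The free energy gives you a barrier of 25.8 kcal/mol in free energy (harmonic, 1 M) above the reactant at its lowest located minimum at ωB97M-V/def2-TZVP//B3LYP-D3(BJ)/def2-SVP in the gas phase. With the soft vibrations treated separately, you get a barrier of 25.2 kcal/mol in free energy (low modes after Grimme, 1 M) above the reactant at its lowest located minimum at ωB97M-V/def2-TZVP//B3LYP-D3(BJ)/def2-SVP in the gas phase.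

And from where do you count? Following the path back from the saddle point, you find a barrier of 22.6 kcal/mol in electronic energy above the minimum at the reactant end of the path at ωB97M-V/def2-TZVP//B3LYP-D3(BJ)/def2-SVP in the gas phase.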